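`CC(C)(C)OC(=O)[C:9]#[C:3][CH2:4][O:5][CH:6]=[CH2:2]`

Let us draw the ring of six atoms in which everything happens: C2, C6, O5, C4, C3 and C9, and back to C2 across the gap. The starting molecule is `CC(C)(C)OC(=O)[C:9]#[C:3][CH2:4][O:5][CH:6]=[CH2:2]`. We read it from the vinyl end. C2 is the terminal methylene carbon, doubly bonded to C6. C6 carries the ether oxygen O5, O5 holds the methylene carbon C4, and C4 sits on the alkyne carbon C3. The other alkyne carbon, C9, bears the tert-butyl ester group.

The product is `CC(C)(C)OC(=O)[C:9]([CH2:2][CH:6]=[O:5])=[C:3]=[CH2:4]`. We compare the two drawings bond by bond. C2-C9 forms. O5-C4 breaks. C6-O5 rises to a double bond, which gives us the aldehyde. C4-C3 rises to a double bond, C2-C6 drops to a single bond, and the triple bond C3-C9 drops to a double bond. C3 now stands in the middle of an allene, with C4 as its terminal methylene carbon and C9 holding both the ester group and the new two-carbon arm that ends in the aldehyde.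

So much for the drawings. What stays open, we write on the board as questions. Where along the way does the transition state lie? How high is it? And do the new carbon-carbon bond and the departing carbon-oxygen bond change one after the other, or as a pair?

We need two conventions to go on. For the energies, the level is B3LYP-D3(BJ)/def2-SVP in the gas phase and the energies are given in electronic energy, unless something else is named; a barrier is counted from the minimum at the reactant end of the path. For the bonds, by bond order is meant the Wiberg bond order in the IAO basis.

Now we walk from the reactant end and keep our eyes on two things in the ring: the gap between the vinyl terminus and the ester-bearing alkyne carbon, and the ether link on the opposite side. In the calculation, at 24% of the stretch of the path in which the bonds change the electronic energy at B3LYP-D3(BJ)/def2-SVP in the gas phase is 23.2 kcal/mol above the minimum at the reactant end of the path, with C2-C9 at 2.33 Å (bond order 0.16), O5-C4 at 1.51 Å (0.83).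

Next we ask where the top is. On this path the transition state comes at 43% of the stretch of the path in which the bonds change. The height of that top comes out as a barrier of 26.9 kcal/mol in electronic energy above the minimum at the reactant end of the path at B3LYP-D3(BJ)/def2-SVP in the gas phase. A second energy on the same geometry gives a barrier of 31.4 kcal/mol in electronic energy above the minimum at the reactant end of the path at ωB97M-V/def2-TZVP//B3LYP-D3(BJ)/def2-SVP in the gas phase.

Beyond the top we look at the same two bonds again, now on the product side, and we ask what is left of the ether link and how close the two carbons have come. The computed path shows that at 76% of the stretch of the path in which the bonds change the electronic energy at B3LYP-D3(BJ)/def2-SVP in the gas phase is 7.4 kcal/mol above the minimum at the reactant end of the path, with C2-C9 at 1.70 Å (bond order 0.84), O5-C4 at 2.04 Å (0.17).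

That leaves the question of sequence between the bond that forms and the bond that breaks, and there the bond orders speak: along the path C2-C9 and O5-C4 change together.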